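`CS[C:9](=[S:5])[O:7][c:1]1ccc(-c2cccc(F)c2)cc1`

On the central carbon C9 of the step `CS[C:9](=[S:5])[O:7][c:1]1ccc(-c2cccc(F)c2)cc1>>CS[C:9]([S:5][c:1]1ccc(-c2cccc(F)c2)cc1)=[O:7]` sit three groups: a methylthio group, a doubly bonded sulfur S5 and a singly bonded oxygen O7. The step drawn here, read from left to right, is a 1,3 shift of an aryl group from oxygen to sulfur in O-aryl thiono compounds. The methylthio sulfur is a separate atom from S5, and S5 has C9 as its sole neighbour. O7 links C9 to C1, a carbon of a benzene ring. Both ring neighbours of C1 carry hydrogen, so the aryl group has no substituent beside the reacting carbon. The ring carbon opposite C1 carries a second benzene ring through a single carbon-carbon bond, and this outer ring bears one fluorine meta to that link. The four reacting atoms form the chain S5, C9, O7, C1, with S5 and C1 at its two ends. Across that chain C1-S5 forms and C1-O7 breaks. O7-C9 rises to a double bond, and C9-S5 drops to a single bond. In the product the aryl group stands on S5, which now bears C1 and C9, while O7 now bears C9 alone as a carbonyl oxygen. The geometries come from B3LYP-D3(BJ)/def2-SVP; the barriers, electronic energies in the gas phase, count from the reactant at its lowest located minimum. Between B3LYP-D3(BJ)/def2-SVP and B3LYP-D3(BJ)/def2-TZVP this step's barrier moves by -2.2 kcal/mol: from 40.0 kcal/mol to 37.8 kcal/mol. In its class the 253 steps computed alike have a median move of -2.3 kcal/mol; eight of ten are found in the span from -2.5 kcal/mol to -1.9 kcal/mol: this step lies inside that span. For a next step computed alike expect the barrier at B3LYP-D3(BJ)/def2-TZVP within 0.4 kcal/mol of its barrier at B3LYP-D3(BJ)/def2-SVP plus the class's median: it held in eight of ten or more of these steps. Left as they are, this step's two barriers are 2.2 kcal/mol apart; with the median added the sum reads 37.7 kcal/mol and misses by 0.1 kcal/mol: within the allowance. The 253 steps counted include this step.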